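On seeing the two structures, the forecaster thought of an addition joined to a migration. Let me put the structures in front of you before we hear the rest. The reactants are `C[C:8](=[O:4])[C:7](=O)[NH:9]O` and `C[OH:6]`, and the product is the single molecule `C[O:6][C:7](=O)[C:8](C)([OH:4])[NH:9]O`. Read the labels with me. Between the reactant picture and the product picture, C7-O6 forms, C8-N9 forms and O4-H6 forms. O6-H6 breaks and N9-C7 breaks. C8-O4 is drawn double in the reactant and drops to a single bond in the product. How large is the ring of reacting atoms at the saddle point? It has six atoms.

Now the forecaster's reasoning. The forecaster reasoned that a nitrogen held between two carbons should be costly. It thought the amide nitrogen would be a poor leaving group. The forecaster judged that the ketone carbon would be only a moderate target for the nitrogen. It reasoned that the alcohol oxygen would be a weak nucleophile, and that it would need the hand-over of its own proton to attack. On the geometry, the forecaster expected the new carbon-oxygen bond to be partly made, with its carbon still close to trigonal. The forecaster pictured the proton sitting between its two oxygens and a little closer to the one that receives it. The forecaster assumed that the amide bond and the nitrogen shift would be less advanced than the carbon-oxygen bond, and it concluded that the transition state should be central.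

What does the saddle point look like? The calculation gives C8-N9 at 2.07 Å and O4-H6 at 1.66 Å and C7-O6 at 1.66 Å and O6-H6 at 1.01 Å and N9-C7 at 2.04 Å at the transition state. To ask how far each bond has come, you need a definition: the charges are IAO charges and the bond orders are of Wiberg's kind, in the IAO basis, at B3LYP-D3(BJ)/def2-SVP on the data set's geometries. On the amide bond and the proton's old bond, the bond order of O6-H6 at the transition state, 0.69, is larger than that of N9-C7, 0.29. On the shares of change for the two bonds at nitrogen: N9-C7 has made 78% of its change in bond order at the transition state, and C8-N9 has made 40% of its change in bond order. For the bond from the alcohol oxygen to carbon, C7-O6 has made 51% of its change in bond order. The forecaster's guess that the amide bond would be less advanced than this carbon-oxygen bond does not hold. For the two bonds of the proton: O6-H6 has made 22% of its change in bond order, and O4-H6 has made 19% of its change in bond order. Over the whole set, on average the several forming and breaking bonds stand at 42% of their change in bond order.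

How high is the climb? A convention comes before any energy: barriers are counted from the separate reactants, each as the data set optimised it on its own; unless something else is named they are given in electronic energy, in the gas phase, at B3LYP-D3/TZVP. The energies are the RGD1 data set's own, at B3LYP-D3/TZVP; the set assigned the saddle point to this reaction with a trained classifier and reports no path followed from it at a DFT level; bond orders and charges are ours, at B3LYP-D3(BJ)/def2-SVP on the data set's geometries. For the forward direction the calculation gives a 48.3 kcal/mol barrier in electronic energy at B3LYP-D3/TZVP in the gas phase (above the separate reactants, each as the data set optimised it on its own). Between the two sides it gives a reaction energy of -12.4 kcal/mol in electronic energy at B3LYP-D3/TZVP in the gas phase (between the molecules of the two sides, each as the data set optimised it on its own). For the way back it gives a reverse barrier of 60.7 kcal/mol in electronic energy at B3LYP-D3/TZVP in the gas phase (above the product as the data set optimised it on its own).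

Now you can go through the verdicts one at a time. On the barrier: the blind forecast of 42.0 kcal/mol for the barrier in electronic energy at B3LYP-D3/TZVP in the gas phase (above the separate reactants, each as the data set optimised it on its own) came out 6.3 kcal/mol too low. On the proton's new bond: the blind forecast of 1.20 Å for O4-H6 at the transition state came out 0.46 Å too short. On the bond from the alcohol oxygen to carbon: the forecast of 1.85 Å for C7-O6 came out 0.19 Å too long. On the position of the saddle point: the blind forecast that the transition state would be central holds: the transition state is central.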